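`Clc1ccc([N:9]=[N+:8]=[N-:4])cc1.COC[CH:2]=[CH2:5]>>COC[C@@H:2]1[N:9](c2ccc(Cl)cc2)[N:8]=[N:4][CH2:5]1`

`CC(C)(C)[N:9]=[N+:8]=[N-:4].COC[CH:2]=[CH2:5]>>COC[C@H:2]1[N:9](C(C)(C)C)[N:8]=[N:4][CH2:5]1`

The two reactions shown share their class: either one, taken from left to right as drawn, is a 1,3-dipolar cycloaddition of an azide to an alkene.

One swap separates the two structures: the 4-chlorophenyl member has a 4-chlorophenyl group on N9 of the azide, and the tert-butyl member has a tert-butyl group on that nitrogen. On the left of each reaction stand two separate molecules. One is the azide, a chain of three nitrogens, N9, N8 and N4, with a formal plus charge on N8 and a formal minus charge on N4. The other is the alkene, with a methoxymethyl group on C2 and a plain methylene end at C5. On the right of each reaction stands one neutral molecule, a five-membered ring of three nitrogens and two carbons.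

Both reactions make the same two new bonds, N9-C2 and N4-C5, which tie the ends of the azide to the two alkene carbons. No atom parts from a neighbour it had on the left. The C2-C5 double bond drops to a single bond, N9-N8 drops to a single bond, and the formal charges on N8 and N4 are gone.

The changed group sits directly on N9, an atom whose bonds change, on both sides. On the left, N9 is the end of the nitrogen chain; on the right, it is a ring atom bonded to the group, N8 and C2. In the 4-chlorophenyl member a ring carbon is bonded to N9, and the chlorine stands at the para position of that ring. In the tert-butyl member a quaternary carbon bearing three methyl groups is bonded to N9.

Reaction energies are ranked with their signs, the more negative being the lower, and not ranked at 1.0 kcal/mol or less apart; the four numbers rest on the structures optimised in the gas phase; both reaction energies are defined alike: the difference between the separate, relaxed molecules of the two sides, with the left-hand side subtracted; the reaction energies compared are electronic ones, from the single level B3LYP-D3(BJ)/def2-SVP.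

In the gas phase the 4-chlorophenyl member shows a reaction energy of -29.7 kcal/mol, the tert-butyl member one of -28.1 kcal/mol, so that the 4-chlorophenyl member lies 1.6 kcal/mol lower.

The reaction energies in a conductor-like polarizable continuum model of toluene are -30.8 kcal/mol (the 4-chlorophenyl member) and -28.5 kcal/mol (the tert-butyl member): a difference of 2.3 kcal/mol, and the 4-chlorophenyl member lies lower.

Subtracting the 4-chlorophenyl member's reaction energy from the tert-butyl member's gives the energy of a formal exchange: the tert-butyl member's reaction forwards, the 4-chlorophenyl member's backwards.

Putting the conductor-like model of toluene in place of the gas phase shifts the 4-chlorophenyl member's reaction energy by -1.1 kcal/mol and the tert-butyl member's by -0.4 kcal/mol; the difference was +1.6 kcal/mol and becomes +2.3 kcal/mol: a change of 0.7 kcal/mol.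

From 758 reactions of this class 837 pairs were formed and counted: the median shift of a reaction energy is 0.5 kcal/mol in size, the median change of a difference 0.3 kcal/mol; eight in ten differences change by 0.7 kcal/mol or less; of 574 pairs with a lower member in the gas phase, that member is still the lower in the conductor-like model of toluene in 541, the other one in none, and the call is too close in 33; the pairs counted for the class include this pair.

Given a further pair from this class, estimate the difference in the conductor-like model of toluene by the one in the gas phase; eight times out of ten the two lie within 0.7 kcal/mol; of the 574 ranked pairs the ranking survives in 541; one reaction energy alone shifts by 0.5 kcal/mol in the median, more than the 0.3 kcal/mol of a difference but short of double; agreement between the two settings is counted; the accuracy of the continuum model is a separate matter.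

This pair: a change of 0.7 kcal/mol in the difference, within the 0.7 kcal/mol that covers eight pairs in ten; the 4-chlorophenyl member stays the lower member, in the gas phase and in the conductor-like model of toluene.

How often such an estimate holds was counted on some computed cases of the class; for further cases it may hold less often.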